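Study notes on this nitrone and alkyne pair. Reactant end of the path, as drawn, with the labels on: `CC(=O)/[CH:7]=[N+:8](/C)[O-:3].CN(C)C(=O)[C:6]#[CH:5]>>CC(=O)[C@@H:7]1[N:8](C)[O:3][C:6](C(=O)N(C)C)=[CH:5]1`. The step drawn here, read from left to right, is a 1,3-dipolar cycloaddition of a nitrone to an alkyne.

Reading the left side atom by atom. In `CC(=O)/[CH:7]=[N+:8](/C)[O-:3]`, C7 carries one hydrogen and an acetyl group and is double-bonded to N8. N8 holds a methyl group and O3, with a formal plus charge on N8 and a formal minus charge on O3. In `CN(C)C(=O)[C:6]#[CH:5]`, C5 is the terminal alkyne carbon with its hydrogen, and C6 carries the dimethylamide group. C5-C6 is the triple bond.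

Now the right side, `CC(=O)[C@@H:7]1[N:8](C)[O:3][C:6](C(=O)N(C)C)=[CH:5]1`. The ring has five atoms: C7, N8, O3, C6 and C5. Two bonds form, C7-C5 and O3-C6. So C7 gets tied to the carbon with the hydrogen, and O3 to the carbon with the amide. C7 is now a ring carbon with one hydrogen, the acetyl group, and bonds to N8 and C5. N8 keeps its methyl group and links C7 to O3. Neither N8 nor O3 has a formal charge on this side. C7-N8 drops to a single bond. C5-C6 is triple on the left and double on the right.

What follows is electronic energy at B3LYP-D3(BJ)/def2-SVP in the gas phase, with each barrier counted from the complex of the two partners, wherever nothing else is named. Bond orders are Wiberg bond orders in the IAO basis and charges are IAO charges.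

Look at the atom pairs C7 with C5 and O3 with C6. 3% of the way along the stretch of the path in which the bonds change, the electronic energy at B3LYP-D3(BJ)/def2-SVP in the gas phase lies 8.3 kcal/mol above the complex of the two partners; C7-C5 measures 2.59 Å (bond order 0.06), O3-C6 measures 2.55 Å (0.05).

Where on the path does the transition state lie? The transition state is reached at 41% of the stretch of the path in which the bonds change.

And how high is it? The climb comes out as a barrier that comes to 17.9 kcal/mol above the complex of the two partners, in electronic energy at B3LYP-D3(BJ)/def2-SVP in the gas phase. Beside that stands a barrier that comes to 19.6 kcal/mol above the complex of the two partners, in electronic energy at ωB97M-V/def2-TZVP//B3LYP-D3(BJ)/def2-SVP in the gas phase.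

How far have the bond changes come at that point? Judged by how far the bond changes have come at the transition state, 34% on average (under 40% early, over 60% late), the transition state is early; the per cent of the stretch says where it lies on the way, which is another measure.

Do C7-C5 and O3-C6 change together or one after the other? Along the path O3-C6 lags behind C7-C5. For the two bonds themselves, C7-C5 has made half of its change by 46% of the stretch of the path in which the bonds change, and O3-C6 has made half of its change by 62% of that stretch. Along the path the bonds change in one stage.

Back to the pairs C7 with C5 and O3 with C6. 76% of the way along the stretch of the path in which the bonds change, the electronic energy at B3LYP-D3(BJ)/def2-SVP in the gas phase lies 2.3 kcal/mol below the complex of the two partners; C7-C5 measures 1.61 Å (bond order 0.88), O3-C6 measures 1.80 Å (0.70). At 76% of that stretch the path is not yet at its end: the energy there lies 31.7 kcal/mol above the minimum at the product end of the path. The calculation gives a -34.0 kcal/mol reaction energy between the minima at the two ends of the path, in electronic energy at B3LYP-D3(BJ)/def2-SVP in the gas phase.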